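I start with what is drawn. The reactant is `C[c:7]1[c:8](O)o[cH:9][c:3]1O`, a five-membered ring of four carbons and one oxygen. C8 and C9 are the two carbons next to the ring oxygen. C8 carries a hydroxy group. C9 carries only a hydrogen. C7 carries the methyl group and C3 carries the second hydroxy group. The product is `C[C:7]1=[C:3](O)[CH:9]2O[C:8]21O`.

Now the bonds. C8-C9 forms, and nothing breaks. C8, C9 and the ring oxygen then make a ring of three atoms. C7, C3, C9 and C8 make a ring of four carbons, and the two rings share the new bond. In the product drawing the double bond of the four-membered ring stands between C3 and C7. I commit to that: one new bond across the ring, with the double bonds redrawn around it.

What would one expect from the structures alone? The forecaster reasoned that a single forming bond and no breaking bond should give one ring closure through one transition state. It reasoned that the closure would cost the reactant ring all of its cyclic delocalization. The forecaster thought that the hydroxy and methyl groups would add some delocalization that would go as well. It reasoned that the fused small rings would make the product very costly, so that the step should run strongly uphill. The forecaster concluded that the barrier should lie somewhat above that reaction energy. It inferred that the transition state should stand close to the product, with C8 and C9 expected to be near their final distance there.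

Now I walk the path. I need conventions before any number. For the energies, energies are given in electronic energy at B3LYP-D3(BJ)/def2-SVP in the gas phase, unless something else is named, and a barrier is counted from the minimum at the reactant end of the path. For the bonds, bond orders are Wiberg bond orders in the IAO basis and charges are IAO charges.

I watch the distance between C8 and C9 and ask how much of a bond is there. The calculation gives a point on the way up: at 25% of the stretch of the path in which the bonds change the electronic energy at B3LYP-D3(BJ)/def2-SVP in the gas phase is 83.4 kcal/mol above the minimum at the reactant end of the path, with C8-C9 at 1.94 Å (bond order 0.36).

Where is the top? In the calculation the transition state lies at 33% of the stretch of the path in which the bonds change. On its position: the blind forecast that the transition state would be late does not hold: judged by how far the bond changes have come, the transition state is early.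

Next I look past the top, again at the same two carbons. The calculation finds that at 53% of the stretch of the path in which the bonds change the electronic energy at B3LYP-D3(BJ)/def2-SVP in the gas phase is 81.7 kcal/mol above the minimum at the reactant end of the path, with C8-C9 at 1.77 Å (bond order 0.61).

Does the path show any pause between its changes? On the shape: the blind forecast that the path would run in one stage holds: along the path the bonds change in one stage.

Last question: how high is the climb? The calculation gives a barrier of 83.6 kcal/mol in electronic energy above the minimum at the reactant end of the path at B3LYP-D3(BJ)/def2-SVP in the gas phase. On the same geometries the calculation also gives a barrier of 81.0 kcal/mol in electronic energy above the minimum at the reactant end of the path at ωB97M-V/def2-TZVP//B3LYP-D3(BJ)/def2-SVP in the gas phase. On the height: the blind forecast of 68.0 kcal/mol for the barrier in electronic energy above the minimum at the reactant end of the path at B3LYP-D3(BJ)/def2-SVP in the gas phase came out 15.6 kcal/mol too low.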